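In `C[BH-:3](C)[N+:8](c1cccc(Cl)c1)=[CH2:4]>>C[B:3](C)[N:8](c1cccc(Cl)c1)[CH3:4]`, the boron atom B3 bears two methyl groups, the hydrogen H3 and the nitrogen N8, and it carries the formal negative charge. N8 carries the formal positive charge and bears B3, a chlorophenyl ring with its chlorine meta to N8, and C4, a methylene end joined to N8 by a double bond. As drawn, from left to right, this step is a hydride shift from boron to carbon in the Lewis adduct of a borane and an imine. The step starts from the Lewis adduct of the borane and the imine, and the B-N bond stays; the saddle point and the path are computed here for that adduct alone, in the gas phase. B3 and C4 are each bonded to N8, and H3 passes between these two flanking atoms. The B3-H3 bond breaks and the new H3-C4 bond forms. The C4-N8 double bond drops to a single bond. In the product `C[B:3](C)[N:8]([CH3:4])c1cccc(Cl)c1`, C4 has become a methyl group with three hydrogens on N8, and B3 is three-coordinate, bearing its two methyl groups and N8. Both B3 and N8 are now formally neutral.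
Both barriers are electronic energies in the gas phase, counted from the reactant at its lowest located minimum, on geometries from B3LYP-D3(BJ)/def2-SVP. At B3LYP/def2-SVP this step's barrier is 24.7 kcal/mol, at B3LYP-D3(BJ)/def2-SVP 24.6 kcal/mol: a move by -0.1 kcal/mol. The moves of 108 steps computed alike in its class have the median 0.0 kcal/mol; the middle eight tenths reach from -0.5 kcal/mol to +0.6 kcal/mol: this step lies inside that span. The class's median move, 0.0 kcal/mol, is slight, and the allowance is what counts; for a next step of this class computed alike, add the class's median to its barrier at B3LYP/def2-SVP and allow 0.6 kcal/mol either way for the barrier at B3LYP-D3(BJ)/def2-SVP: in the class itself that held for eight of ten or more of the steps. With nothing added this step's barriers at B3LYP/def2-SVP and at B3LYP-D3(BJ)/def2-SVP lie 0.1 kcal/mol apart; the sum with the median is 24.7 kcal/mol, 0.1 kcal/mol the distance left: within the allowance. This step is itself among the 108 steps counted.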